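`CS[C:1](=[S:6])[O:5][C:4]1(C(F)(F)F)CC[CH2:7]1`

C4 is a carbon of a four-membered ring, and it carries the trifluoromethyl group and O5. O5 links C4 to C1, which bears the thiocarbonyl sulfur S6 and a methylthio group. C7 is the ring neighbour of C4, and it holds H7. The step as drawn is `CS[C:1](=[S:6])[O:5][C:4]1(C(F)(F)F)CC[CH2:7]1>>CS[C:1]([SH:6])=[O:5].FC(F)(F)[C:4]1=[CH:7]CC1`. The step drawn here, read from left to right, is a Chugaev elimination. The drawn structures show that H7-S6 forms, while H7-C7 and C4-O5 break. C7-C4 gains double-bond character, O5-C1 rises to a double bond and C1-S6 drops to a single bond. At the transition state the reacting atoms form a ring of six atoms.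

The forecaster reasoned that the partial breaking of C4-O5 and H7-C7 at once would set the barrier. The tertiary carbon C4 should ease the cleavage, but the trifluoromethyl group should roughly cancel that advantage. The forecaster expected no penalty from the four-membered ring on the approach. On the energy of the whole step, the exchange of a carbon-sulfur double bond for a carbon-oxygen double bond should repay the bonds lost, while the new cyclobutene should hold the gain back. The forecaster concluded that the carbonyl gain would slightly outweigh the cyclobutene cost and that the reaction would be exothermic.

The next question is how high the saddle point lies. Here the level is ωB97M-V/def2-TZVP//B3LYP-D3(BJ)/def2-SVP in the gas phase, energies are told in electronic energy and a barrier is measured from the reactant at its lowest located minimum, save where something else is named. The calculation gives a 43.4 kcal/mol barrier above the reactant at its lowest located minimum, in electronic energy at ωB97M-V/def2-TZVP//B3LYP-D3(BJ)/def2-SVP in the gas phase. The blind forecast of 37.0 kcal/mol for the barrier in electronic energy above the reactant at its lowest located minimum at ωB97M-V/def2-TZVP//B3LYP-D3(BJ)/def2-SVP in the gas phase turned out 6.4 kcal/mol too low.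

Other kinds of energy follow from the same saddle point. With zero-point energy included, the climb comes to a 38.7 kcal/mol barrier above the reactant at its lowest located minimum, in electronic energy with zero-point energy at ωB97M-V/def2-TZVP//B3LYP-D3(BJ)/def2-SVP in the gas phase. Enthalpy places it at a 38.8 kcal/mol barrier above the reactant at its lowest located minimum, in enthalpy at ωB97M-V/def2-TZVP//B3LYP-D3(BJ)/def2-SVP in the gas phase. The free energy of activation is the difference in free energy between the saddle point and the reactant, the quantity that enters the rate of a step. The harmonic treatment yields a 38.3 kcal/mol barrier above the reactant at its lowest located minimum, in free energy (harmonic, 1 atm) at ωB97M-V/def2-TZVP//B3LYP-D3(BJ)/def2-SVP in the gas phase. Treating the low modes after Grimme brings a 38.4 kcal/mol barrier above the reactant at its lowest located minimum, in free energy (low modes after Grimme, 1 atm) at ωB97M-V/def2-TZVP//B3LYP-D3(BJ)/def2-SVP in the gas phase. The other standard state comes next, with a 38.3 kcal/mol barrier above the reactant at its lowest located minimum, in free energy (harmonic, 1 M) at ωB97M-V/def2-TZVP//B3LYP-D3(BJ)/def2-SVP in the gas phase. Its counterpart for the low modes is a 38.4 kcal/mol barrier above the reactant at its lowest located minimum, in free energy (low modes after Grimme, 1 M) at ωB97M-V/def2-TZVP//B3LYP-D3(BJ)/def2-SVP in the gas phase.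

The count may also start elsewhere. From the path's own first minimum there stands a 43.4 kcal/mol barrier above the minimum at the reactant end of the path, in electronic energy at ωB97M-V/def2-TZVP//B3LYP-D3(BJ)/def2-SVP in the gas phase.

Last comes where the step leads. The path ends with a 9.7 kcal/mol reaction energy between the minima at the two ends of the path, in electronic energy at ωB97M-V/def2-TZVP//B3LYP-D3(BJ)/def2-SVP in the gas phase. The geometry method shows a 9.0 kcal/mol reaction energy between the minima at the two ends of the path, in electronic energy at B3LYP-D3(BJ)/def2-SVP in the gas phase. The two sides have a 14.6 kcal/mol reaction energy between the separate, relaxed molecules of the two sides, in electronic energy at ωB97M-V/def2-TZVP//B3LYP-D3(BJ)/def2-SVP in the gas phase. The blind forecast of -4.0 kcal/mol for the reaction energy in electronic energy between the separate, relaxed molecules of the two sides at ωB97M-V/def2-TZVP//B3LYP-D3(BJ)/def2-SVP in the gas phase turned out 18.6 kcal/mol too low.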